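Exam question: follow the step `COc1cccc[n:1]1.CCC[CH2:7][Cl:4]>>CCC[CH2:7][n+:1]1ccccc1OC.[Cl-:4]` along its path from the reactant end to the product end, and state where its transition state lies and how high its barrier stands.

The reactant end of the path holds the two partners, `COc1cccc[n:1]1` and `CCC[CH2:7][Cl:4]`. As drawn, from left to right, this step is a Menshutkin-type alkylation of an azine at nitrogen by an alkyl halide. In the first partner, N1 belongs to a six-membered ring of five carbons and one nitrogen, and a methoxy group sits on the ring carbon next to N1. As drawn, N1 has two ring bonds and carries no formal charge. The second partner is an unbranched chain of four carbons, and C7 is its terminal carbon, bonded to Cl4, to two hydrogens and to the next carbon of the chain. This partner is neutral as well.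

The other side of the reaction shows `CCC[CH2:7][n+:1]1ccccc1OC` and `[Cl-:4]`. Here N1 bears the chain on C7 and a positive formal charge, and Cl4 stands alone as an anion. The ring stays a six-membered ring with the methoxy group on the carbon next to N1, and the rest of the chain stays as drawn. Two bonds are involved: N1-C7 forms and C7-Cl4 breaks. C7 is thus the carbon that changes partner.

The path runs in one stage. For the energies that now come, barriers are counted from the complex of the two partners; the geometries were optimised in that medium too; unless something else is named they are given in electronic energy, in a conductor-like polarizable continuum model of acetonitrile, at B3LYP-D3(BJ)/ma-def2-SVP (with p functions on hydrogen). For the bonds, bond orders are Wiberg bond orders in the IAO basis and charges are IAO charges.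

The atoms to watch are N1, C7 and Cl4, joined through the bonds N1-C7 and C7-Cl4. 2% into the stretch of the path in which the bonds change, the electronic energy at B3LYP-D3(BJ)/ma-def2-SVP (with p functions on hydrogen) in a conductor-like polarizable continuum model of acetonitrile stands at 9.6 kcal/mol above the complex of the two partners; N1-C7 is 2.64 Å long (bond order 0.04), C7-Cl4 is 1.93 Å long (0.87).

Where does the transition state lie? The transition state comes at 42% of the stretch of the path in which the bonds change. The bonds to read there are again N1-C7 and C7-Cl4. 42% into the stretch of the path in which the bonds change, the electronic energy at B3LYP-D3(BJ)/ma-def2-SVP (with p functions on hydrogen) in a conductor-like polarizable continuum model of acetonitrile stands at 18.1 kcal/mol above the complex of the two partners; N1-C7 is 2.25 Å long (bond order 0.27), C7-Cl4 is 2.37 Å long (0.46). Judged by how far the bond changes have come, the transition state is central.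

How high is the barrier? The calculation gives a barrier in electronic energy above the complex of the two partners at B3LYP-D3(BJ)/ma-def2-SVP (with p functions on hydrogen) in a conductor-like polarizable continuum model of acetonitrile that comes to 18.1 kcal/mol. Right beside it stands a barrier in electronic energy above the complex of the two partners at ωB97M-V/def2-TZVP//B3LYP-D3(BJ)/ma-def2-SVP (with p functions on hydrogen) in a conductor-like polarizable continuum model of acetonitrile that comes to 24.5 kcal/mol.

The next place to look is C7 once more, through its bonds to N1 and to Cl4. 51% into the stretch of the path in which the bonds change, the electronic energy at B3LYP-D3(BJ)/ma-def2-SVP (with p functions on hydrogen) in a conductor-like polarizable continuum model of acetonitrile stands at 17.4 kcal/mol above the complex of the two partners; N1-C7 is 2.16 Å long (bond order 0.37), C7-Cl4 is 2.47 Å long (0.34). The point at 51% of that stretch is not the path's end: its energy stands 35.5 kcal/mol above the minimum at the product end of the path. The step as a whole has a -18.1 kcal/mol reaction energy in electronic energy between the minima at the two ends of the path at B3LYP-D3(BJ)/ma-def2-SVP (with p functions on hydrogen) in a conductor-like polarizable continuum model of acetonitrile. This step's reaction energy is better taken from ωB97M-V/def2-TZVP, which on the same geometries gives -10.6 kcal/mol.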